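Reading `N#C[C@@H:9]1[C:7](=O)[CH:3]=[C:8]1C(F)F>>N#C/[CH:9]=[C:8](\C(F)F)[CH:3]=[C:7]=O` from left to right, we begin with the bonds, and C7-C9 breaks. Nothing on the right joins two atoms that were apart on the left. C7 is the carbonyl carbon, and C9 carries the cyano group and a hydrogen. The ring on the left has four atoms, C3, C7, C8 and C9, and the difluoromethyl group stands on C8. Three other bonds of that ring change as well. C3-C8 drops to a single bond, C7-C3 rises to a double bond, and C8-C9 rises to a double bond. On the right we have an open chain, with the oxygen still on C7. The drawing tells us which atoms are involved, and it leaves the cost open.

As drawn, from left to right, this step is an electrocyclic ring opening of a cyclobutenone to a vinylketene.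

The saddle point and the minima on both sides are optimised at B3LYP-D3(BJ)/def2-SVP, and every other level on our board is a single point on those structures. The level is B3LYP-D3(BJ)/def2-SVP in the gas phase and the energies are given in electronic energy, unless something else is named; a barrier is counted from the reactant at its lowest located minimum. What do we want to know? How high is the barrier at the level of the geometry? What becomes of that number at M06-2X/6-311+G(d,p), and what becomes of it at ωB97X-D/def2-SVP?

We take the shifts ahead of the barriers themselves, one level after the other. The first column on the board holds this: set against B3LYP-D3(BJ)/def2-SVP, M06-2X/6-311+G(d,p)//B3LYP-D3(BJ)/def2-SVP raises the barrier, counted from the reactant at its lowest located minimum, by 3.5 kcal/mol, both in electronic energy in the gas phase. In the second column, on those same structures, set against B3LYP-D3(BJ)/def2-SVP, ωB97X-D/def2-SVP//B3LYP-D3(BJ)/def2-SVP raises the barrier, counted from the reactant at its lowest located minimum, by 5.6 kcal/mol, both in electronic energy in the gas phase.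

Now the barriers themselves, in that order, beginning from the level of the geometry. At the top of the board goes a barrier in electronic energy above the reactant at its lowest located minimum at B3LYP-D3(BJ)/def2-SVP in the gas phase that comes to 17.7 kcal/mol. Under it we write a barrier in electronic energy above the reactant at its lowest located minimum at M06-2X/6-311+G(d,p)//B3LYP-D3(BJ)/def2-SVP in the gas phase that comes to 21.2 kcal/mol. The third line carries a barrier in electronic energy above the reactant at its lowest located minimum at ωB97X-D/def2-SVP//B3LYP-D3(BJ)/def2-SVP in the gas phase that comes to 23.3 kcal/mol.

We turn to the two sides of the arrow, the four-membered ring on the left and the open chain on the right. For the geometry's own level we note a reaction energy in electronic energy between the separate, relaxed molecules of the two sides at B3LYP-D3(BJ)/def2-SVP in the gas phase that comes to -12.9 kcal/mol. Beside it stands a reaction energy in electronic energy between the separate, relaxed molecules of the two sides at M06-2X/6-311+G(d,p)//B3LYP-D3(BJ)/def2-SVP in the gas phase that comes to -10.9 kcal/mol. The last entry on the board is a reaction energy in electronic energy between the separate, relaxed molecules of the two sides at ωB97X-D/def2-SVP//B3LYP-D3(BJ)/def2-SVP in the gas phase that comes to -6.9 kcal/mol.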